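`C[c:5]1[n:4][c:7](C)[n:1](C)[c:9]1N`

Groups on the reacting atoms, read straight off the drawing: a methyl on C5, a methyl on C7, a methyl on N1 and an amino group on C9, while N4 bears no substituent: `C[c:5]1[n:4][c:7](C)[n:1](C)[c:9]1N>>C[C:5]1(/[C:9](N)=[N:1]/C)[N:4]=[C:7]1C`. Steps of two public data sets, computed anew, with the same pattern of forming, breaking and order-changing bonds between the same elements make up its class. Reactant and product are isomers, both neutral as drawn, with no formal charge on any atom. The reactant `C[c:5]1[n:4][c:7](C)[n:1](C)[c:9]1N` is an imidazole, a five-membered ring running C5, N4, C7, N1, C9 and back to C5. Each of its five ring bonds is on the list of changes, and one new bond joins two ring atoms. C7 and C5 are both bonded to N4 and not to each other. C7-C5 forms and N1-C7 breaks. That opens the ring of five, and the product `C/[N:1]=[C:9](\N)[C:5]1(C)[N:4]=[C:7]1C` has a three-membered ring of C5, N4 and C7 in its place, an azirine. N4 keeps both of its carbon neighbours. C9-C5 drops to a single bond, and C5-N4 drops to a single bond as well: C5 now bears its methyl, N4, C7 and C9, four single bonds. C7-N4 rises to a double bond inside the new ring, with C7 keeping its methyl. N1-C9 rises to a double bond outside that ring. C9 is now an amidine carbon attached to C5, bearing the amino group and N1, and N1 bears its methyl and C9. No hydrogen changes its atom, and the three methyls and the amino group have no bond on the list of changes. Counted from the minimum at the reactant end of the path: electronic energies, gas phase, geometries from B3LYP-D3(BJ)/def2-SVP throughout. -0.5 kcal/mol: by so much this step's barrier moves from M06-2X/def2-TZVP, 91.5 kcal/mol, to ωB97M-V/def2-TZVP, 91.0 kcal/mol. Its class, 52 steps computed alike, has a median of -1.0 kcal/mol for that change, with eight of ten from -1.5 kcal/mol to -0.6 kcal/mol: this step lies over the upper end of that span. What to allow for on a next step of this class computed alike: 0.5 kcal/mol around the barrier at M06-2X/def2-TZVP with the class's median added, as in eight of ten or more of these steps. This step's own sum, 90.5 kcal/mol, misses its barrier at ωB97M-V/def2-TZVP by 0.5 kcal/mol: within the allowance; that allowance is the span's longer side: a step can lie beyond the nearer end of the span and within the allowance; without the median added the miss is 0.5 kcal/mol; this step is itself among the 52 steps counted.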